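`C/[N:5]=[N+:4](\C)[N-:8]C.C1[CH:3]=[CH:6]1>>C[N:5]1[N:4](C)[N:8](C)[C@H:6]2C[C@@H:3]12`

`C/[N:5]=[N+:4](\C)[N-:8]C(=O)C(F)(F)F.C1[CH:3]=[CH:6]1>>C[N:5]1[N:4](C)[N:8](C(=O)C(F)(F)F)[C@H:6]2C[C@@H:3]12`

The pair shown is made of two reactions of a single class: each time, from left to right as drawn, a 1,3-dipolar cycloaddition of an azimine to an alkene.

One change separates the two drawings: the group on N8 is methyl in the methyl member and trifluoroacetyl in the trifluoroacetyl member, where it is joined to N8 through its carbonyl carbon. Each left-hand side holds two molecules. One is the azimine, an open chain of three nitrogens running N5, N4, N8, with a methyl group on N5, another on N4, a double bond between N5 and N4, a formal positive charge on N4 and a formal negative charge on N8. The other, the same in both members, is a three-membered carbon ring with a double bond between C3 and C6 and a methylene group as its third corner. Each right-hand side holds one molecule. It has a new bond N5-C3 and a new bond N8-C6, and these close a five-membered ring of N5, N4, N8, C6 and C3 that shares C3-C6 with the three-membered ring. C3-C6 drops to a single bond, and N5-N4 drops to a single bond; the formal charges on N4 and N8 are gone. Every pair of atoms bonded on the left-hand side is still bonded on the right-hand side. The varied group sits directly on N8 on both sides: at the negatively charged end of the chain on the left-hand side, on a ring nitrogen on the right-hand side, and N8 is one end of the new bond N8-C6.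

The level B3LYP-D3(BJ)/def2-SVP and electronic energy are common to the four reaction energies; reactants and products keep their gas-phase structures, and the solvent model is applied to these in a single-point calculation; lower means more negative or less positive, and a lower member is named only where the two differ by more than 1.0 kcal/mol; for both members the reaction energy is taken between the separate, relaxed molecules of the two sides, right-hand side less left-hand side.

In the gas phase, -56.5 kcal/mol is computed as the reaction energy of the methyl member, -64.1 kcal/mol as that of the trifluoroacetyl member: the trifluoroacetyl member is lower in reaction energy by 7.6 kcal/mol.

The methyl member has a reaction energy of -54.3 kcal/mol in a conductor-like polarizable continuum model of toluene, the trifluoroacetyl member one of -60.7 kcal/mol; the trifluoroacetyl member's reaction energy is the lower of the two, by 6.4 kcal/mol.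

Run the trifluoroacetyl member's reaction forwards and the methyl member's backwards, on paper: the energy of that exchange is the trifluoroacetyl member's reaction energy less the methyl member's.

Between the gas phase and the conductor-like model of toluene the shifts in reaction energy are +2.2 kcal/mol for the methyl member, +3.4 kcal/mol for the trifluoroacetyl member; the difference was -7.6 kcal/mol and becomes -6.4 kcal/mol: a change of 1.2 kcal/mol.

The count for this class covers 300 pairs built from 222 reactions: a reaction energy shifts by 3.3 kcal/mol in the median, a difference by 0.5 kcal/mol (sizes only); eight in ten differences change by 0.9 kcal/mol at most; for the 235 pairs that can be ranked in the gas phase, the ranking in the conductor-like model of toluene is the same in 218, reversed in none and too close to call in 17; this pair was itself counted for the class.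

For a pair of the class that was not counted, estimate the difference in the conductor-like model of toluene by the one in the gas phase; eight times out of ten the two lie within 0.9 kcal/mol; of the 235 ranked pairs the ranking survives in 218; one reaction energy alone shifts by 3.3 kcal/mol in the median, at least double the 0.5 kcal/mol of a difference; the 0.9 kcal/mol reflects how the differences scatter, not how accurate the continuum model is.

This pair's own difference changes by 1.2 kcal/mol between the two settings, outside the rule's 0.9 kcal/mol; and the trifluoroacetyl member keeps the lower reaction energy from the gas phase to the conductor-like model of toluene.

How often such an estimate holds was counted on some computed cases of the class; for further cases it may hold less often.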